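The hydrogen member: `O=C[C:9]([CH:4]=[C:2]=[O:6])=[O:3].[CH2:5]=[O:1]>>O=C[C:9]1=[CH:4][C:2](=[O:6])[O:1][CH2:5][O:3]1`
The trifluoromethyl member: `O=C[C:9]([CH:4]=[C:2]=[O:6])=[O:3].FC(F)(F)[CH:5]=[O:1]>>O=C[C:9]1=[CH:4][C:2](=[O:6])[O:1][C@H:5](C(F)(F)F)[O:3]1`
Taken from left to right as drawn, the one reaction is a [4+2] cycloaddition of an alpha-oxoketene with a carbonyl compound to a 1,3-dioxin-4-one and so is the other.

Same in both reactions: the alpha-oxoketene on the left-hand side, `O=C[C:9]([CH:4]=[C:2]=[O:6])=[O:3]`. Its C9 carries a formyl group and a double bond to O3, and is joined to C4; then comes the ketene run, with C4 double-bonded to C2 and C2 double-bonded to O6. Also the same in both: the left-hand partner has a carbonyl double bond between C5 and O1. That partner is `[CH2:5]=[O:1]` in the hydrogen member and `FC(F)(F)[CH:5]=[O:1]` in the trifluoromethyl member.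

Right-hand side: one molecule each, `O=C[C:9]1=[CH:4][C:2](=[O:6])[O:1][CH2:5][O:3]1` for the hydrogen member and `O=C[C:9]1=[CH:4][C:2](=[O:6])[O:1][C@H:5](C(F)(F)F)[O:3]1` for the trifluoromethyl member. Each has a six-membered ring of C9, C4, C2, O1, C5 and O3. Two bonds are new on the right, O3-C5 and C2-O1, and no pair of bonded atoms comes apart as drawn. C5-O1, O3-C9 and C4-C2 each drop to a single bond, and C9-C4 rises to a double bond.

The one changed group: a hydrogen on C5 in the hydrogen member, a trifluoromethyl group on C5 in the trifluoromethyl member. On the left it sits right on the carbonyl carbon C5. On the right it sits on that same atom, now the ring carbon between O1 and O3. On both sides, then, it stands on an atom whose bonds change.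

The reaction energies compared are electronic ones, from the single level B3LYP-D3(BJ)/def2-SVP; in the solvent model no structure is relaxed again: reactants and products stand as optimised in the gas phase; both reaction energies are defined alike: the difference between the separate, relaxed molecules of the two sides, with the left-hand side subtracted; reaction energies are ranked with their signs, the more negative being the lower, and not ranked at 1.0 kcal/mol or less apart.
In the gas phase, -33.0 kcal/mol is computed as the reaction energy of the hydrogen member, -31.6 kcal/mol as that of the trifluoromethyl member: a difference of 1.4 kcal/mol, and the hydrogen member lies lower.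
In a conductor-like polarizable continuum model of acetonitrile the hydrogen member shows a reaction energy of -32.7 kcal/mol, the trifluoromethyl member one of -30.5 kcal/mol: the hydrogen member is lower in reaction energy by 2.2 kcal/mol.
The difference, the trifluoromethyl member's reaction energy less the hydrogen member's, is what a formal exchange would cost or give: the trifluoromethyl member's reaction forwards together with the hydrogen member's backwards.
On going from the gas phase to the conductor-like model of acetonitrile the reaction energy of the hydrogen member shifts by +0.3 kcal/mol, the one of the trifluoromethyl member by +1.1 kcal/mol; the difference reads +1.4 kcal/mol in the gas phase and +2.2 kcal/mol in the conductor-like model of acetonitrile and so changes by 0.8 kcal/mol.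
Within the class (824 counted pairs from 468 reactions), the median shift of a reaction energy is 1.7 kcal/mol in size, the median change of a difference 0.5 kcal/mol; eight in ten differences change by 1.1 kcal/mol or less; a lower member is named in the gas phase in 551 pairs; in the conductor-like model of acetonitrile that member stays lower in 502, gives way in 1, and the call is too close in 48; that count includes this pair.
Looking ahead to the next pair of this class, the difference in the gas phase serves as the estimate in the conductor-like model of acetonitrile, to within 1.1 kcal/mol eight times out of ten; the ranking is kept in 502 of 551 ranked pairs; single reaction energies are shifted at least twice as much, 1.7 kcal/mol against 0.5 kcal/mol in the median; the counts compare one setting with the other and give no verdict on the continuum model.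
For this pair the rule is off by 0.8 kcal/mol, a miss within the 1.1 kcal/mol that covers eight pairs in ten; and the hydrogen member keeps the lower reaction energy from the gas phase to the conductor-like model of acetonitrile.

How often such an estimate holds was counted on some computed cases of the class; for further cases it may hold less often.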